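Which groups sit on the reacting atoms of `COC[N:8]=[C:6]=[N:4]C.C[C:2](=[O:9])[OH:3]>>COC/[N:8]=[C:6](/[NH:4]C)[O:9][C:2](C)=[O:3]`? The carbodiimide has C6 at its centre, doubly bonded to N4 and to N8. N4 carries a methyl group, and N8 carries a methoxymethyl group. The acid has C2 bonded to a methyl group, to O9 by a double bond and to O3 by a single bond, and O3 carries H3.

As drawn, from left to right, this step is an addition of a carboxylic acid to a carbodiimide over a ring of six, giving the O-acylisourea.

Which bonds change, and between which atoms? The O3-H3 bond breaks and the N4-H3 bond forms, H3 passing from O3 to N4. The C6-O9 bond forms, joining the two molecules. N4-C6 drops to a single bond. O9-C2 drops to a single bond, and C2-O3 rises to a double bond.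

What stands at the reacting atoms in the product? C6 bears three neighbours other than carbon: N4, N8 and O9. N4 bears the former H3 and its methyl group. O9 bridges C6 and C2, and O3 is the terminal oxygen on C2.

As its zero a barrier has the separated molecules; every barrier here is an electronic energy at B3LYP-D3(BJ)/def2-SVP; nothing was optimised in a solvent model: the gas-phase geometries are kept, and the energy in such a model is computed on them as they are.

The barrier of this step is 5.2 kcal/mol in a conductor-like polarizable continuum model of acetonitrile, 6.1 kcal/mol in the SMD (solvation model based on density) continuum model of acetonitrile: the change of model shifts the barrier by +0.9 kcal/mol.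

With 47 steps of this class counted, eight of ten shifts lie from +0.6 kcal/mol to +1.2 kcal/mol, around a median of +0.9 kcal/mol; this step belongs to those counted and lies within that span.

When a further step of the class is taken up, add 0.9 kcal/mol to its barrier in the conductor-like model of acetonitrile to estimate the one in the SMD model of acetonitrile, the margin being 0.3 kcal/mol (so far does the span reach from its median); the margin takes up the spread of the shift: how near a continuum model comes to a real solvent is another matter.

For the step at hand, 5.2 kcal/mol plus 0.9 kcal/mol gives 6.1 kcal/mol, the very value computed in the SMD model of acetonitrile, to the tenth; with nothing added the gap would be 0.9 kcal/mol. On the same geometries the more reliable ωB97M-V/def2-TZVP puts this step's gas-phase barrier 6.3 kcal/mol higher than B3LYP-D3(BJ)/def2-SVP does.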